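Question: for the starting molecule `C#COC(=C)O` and two computed steps laid end to end behind it, which bonds change in each step, what does each saddle point look like, and how high are the barriers?

Answer. As drawn, the first structure, with labels `C#[C:4][O:5][C:1]([OH:3])=[CH2:2]`, is an open chain built around the carbon C1. C1 has three neighbours: a double bond joins it to the methylene carbon C2, a single bond to the hydroxyl oxygen O3, and a single bond to the ether oxygen O5. O5 is bonded on its other side to C4, and C4 is one carbon of a triple bond whose outer carbon bears a hydrogen. The drawing has no ring and no formal charge. C2 and C4 are not bonded to each other; between them stand C1 and O5.

Labels run through the whole chain; which of several like atoms carries a label into the next step is our convention and no finding. From the first structure to the last, by the labels: O3-C4 is there at the end and was not at the start; O5-C4 and C1-O3 were there at the start and are not at the end; C2-C4 forms and breaks again on the way.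

The questions for each step are these. Which atoms are bonded differently on its two sides? How far has each changing bond come at its saddle point? How high is its barrier, and where does its product side stand?

Take the first step. In step 1 C2-C4 forms and O5-C4 breaks. The product is one molecule, `C#CCC(=O)O`, with labels `C#[C:4][CH2:2][C:1](=[O:5])[OH:3]`. Read off the drawing, the ethynyl carbon C4 is bonded to the ether oxygen in the reactant and to the methylene carbon in the product. C2 has become a saturated carbon with two hydrogens, placed between C4 and C1. C1-C2 drops to a single bond, and C1-O5 rises to a double bond. O5 is a carbonyl oxygen in the product, while O3 keeps its hydrogen and its single bond to C1, which gives a carboxylic acid group at C1. The reacting atoms are C1, C2, C4 and O5, and at the saddle point they form a ring of four atoms.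

How high is the barrier of this step? A barrier counts from the side before its step, each molecule optimised on its own, and stands, like every energy here, at B3LYP-D3/TZVP in the gas phase; all are electronic energies, without zero-point or thermal corrections. From the RGD1 data set come the energies, at B3LYP-D3/TZVP; from us the bond orders and charges, at B3LYP-D3(BJ)/def2-SVP on its geometries; the set tied each saddle point to its reaction by a trained classifier and reports no path followed from any of them at a DFT level. The data set lists step 1 in the opposite direction: there the side told here as the reactant is listed as the product, and the barrier told here is counted from the data set's own energies of the saddle point and of that side. The calculation finds a barrier of 52.5 kcal/mol for step 1. The way back meets a reverse barrier of 97.6 kcal/mol for step 1, and the step carries a reaction energy of -45.1 kcal/mol for step 1.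

How far have the bonds of the ring come at this saddle point? The optimised structure has 1.47 Å for O5-C4 and 1.88 Å for C2-C4 at the saddle point of step 1. For what comes next, by bond order is meant the Wiberg bond order in the IAO basis, by charge the IAO charge, at B3LYP-D3(BJ)/def2-SVP on the data set's geometries. The breaking bond appears as O5-C4 with a bond order of 0.82 at the saddle point of step 1, the forming one as C2-C4 with a bond order of 0.54. The two ring bonds that change their order between the drawings show as C1-C2 with a bond order of 1.24 and C1-O5 with a bond order of 1.24.

Now the second step, whose reactant is the acid `C#[C:4][CH2:2][C:1](=[O:5])[OH:3]`. In step 2 O3-C4 forms and C2-C4 and C1-O3 break. In the reactant C4 is bonded to C2, and O3 to C1; in the products C4 is bonded to O3, and neither of the two old bonds is drawn. The product side consists of two molecules. One is `C=C=O`, with labels `[O:5]=[C:1]=[CH2:2]`. In it C2-C1 rises to a double bond, C1 keeps its double bond to O5, and C1 stands between two double bonds with the methylene group at one side and the oxygen at the other. The second molecule is `C#CO`, with labels `C#[C:4][OH:3]`. It is the ethynyl group with the hydroxyl group on C4, and O3 keeps its hydrogen. The reacting atoms here are C1, C2, C4 and O3, and at the saddle point they form a ring of four atoms.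

How high is this barrier? Computed for it is a barrier of 89.3 kcal/mol for step 2. In the reverse direction stands a reverse barrier of 40.4 kcal/mol for step 2, and the step carries a reaction energy of 48.9 kcal/mol for step 2.

What does the ring look like at this saddle point? Its three changing distances come out as 1.51 Å for O3-C4 and 1.55 Å for C2-C4 and 1.91 Å for C1-O3 at the saddle point of step 2. In bond orders the same picture shows O3-C4 with a bond order of 0.76, C2-C4 with a bond order of 0.87 and C1-O3 with a bond order of 0.37. The fourth bond of the ring appears as C2-C1 with a bond order of 1.09.

With both product molecules drawn, the energies of the chain as a whole can be set out. No number here says that a molecule would take this road. Each step stands in the data set as an entry of its own, and we have laid them end to end: one entry's product is the next entry's reactant, and its energies in the two entries agree within 0.05 kcal/mol.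

The first group of statements is about the barriers and about where the saddle points stand. The largest barrier, 89.3 kcal/mol, is step 2's, and no rise to a later saddle point is larger: judged by electronic energy, step 2 is the slowest step of this chain. The highest point of this chain, the saddle point of step 1, does not belong to its slowest step: the largest barrier is step 2's. In numbers, step 2's barrier, 89.3 kcal/mol, is counted from the product of step 1, which lies 45.1 kcal/mol below the starting molecule: so the saddle point of step 2 lies 44.2 kcal/mol above the starting molecule.

The second group of statements is about two heights, that of the closing side and that of the top. The end of this chain lies 3.8 kcal/mol above the starting molecule. As for the top, the highest point of this chain is the saddle point of step 1, 52.5 kcal/mol above the starting molecule.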